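`C[C:4]1(C)[O:3][CH:8]=[C:2]1c1cccc(Cl)c1`

Student: What does changing the group on C2 do to the opening of this ring?

Tutor: The single change is that group on C2, and everything else in the two molecules stays as it is. One member carries a 3-chlorophenyl ring there, the other a propanoyl group. Look at the 3-chlorophenyl member as drawn, `C[C:4]1(C)[O:3][CH:8]=[C:2]1c1cccc(Cl)c1>>C[C:4](C)=[C:2](c1cccc(Cl)c1)[CH:8]=[O:3]`, and then at the propanoyl member, `CCC(=O)[C:2]1=[CH:8][O:3][C:4]1(C)C>>CCC(=O)[C:2]([CH:8]=[O:3])=[C:4](C)C`. Each reactant is a four-membered ring holding one oxygen atom, with two methyl groups on one ring carbon.

Now read the bonds off the drawing. O3-C4 breaks. O3-C8 rises to a double bond, C2-C4 rises to a double bond, and C8-C2 drops to a single bond. Next, place the change. C2 is no end of the breaking bond, but it is bonded to C4, and C4 is one end of O3-C4. The varied group therefore sits next to the bond that breaks.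

That leaves two open questions. How high is the barrier in each member? And what happens at the two ends of O3-C4?

Begin with the barrier. Energies are given in electronic energy at ωB97M-V/def2-TZVP//B3LYP-D3(BJ)/def2-SVP in the gas phase and a barrier is counted from the reactant at its lowest located minimum, unless something else is named. In the calculation, from the propanoyl member to the 3-chlorophenyl member the barrier in electronic energy above the reactant at its lowest located minimum at ωB97M-V/def2-TZVP//B3LYP-D3(BJ)/def2-SVP in the gas phase goes up by 4.5 kcal/mol, from 23.5 kcal/mol to 28.0 kcal/mol.

Now look at each transition state in turn. Charges are IAO charges and bond orders are Wiberg bond orders in the IAO basis, at B3LYP-D3(BJ)/def2-SVP. Where along the path does each one stand? The transition state of the propanoyl member is late, and the transition state of the 3-chlorophenyl member is central. Where does each step end? The reaction energy in electronic energy between the reactant and the product, each at its lowest located minimum at ωB97M-V/def2-TZVP//B3LYP-D3(BJ)/def2-SVP in the gas phase for the propanoyl member, -12.9 kcal/mol, is higher than that for the 3-chlorophenyl member, -16.4 kcal/mol.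

Next come the two ends of the breaking bond, one at a time. At the oxygen end, the charge on O3 at the transition state of the propanoyl member, -0.45 e, and that at the transition state of the 3-chlorophenyl member, -0.45 e, are about the same. At the carbon end, the atom bonded to C2, the charge on C4 at the transition state of the 3-chlorophenyl member, 0.27 e, is more negative than that at the transition state of the propanoyl member, 0.31 e.

Does the charge on C4 go along with the barrier in this pair?

In this pair the lower barrier in electronic energy above the reactant at its lowest located minimum at ωB97M-V/def2-TZVP//B3LYP-D3(BJ)/def2-SVP in the gas phase goes with the more positive charge on C4 at the transition state.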